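`Fc1ccc([C:2]#[N+:7][O-:9])cc1.COC[C:3]#[CH:6]>>COC[c:3]1[c:2](-c2ccc(F)cc2)[n:7][o:9][cH:6]1`

`Fc1ccc([C:2]#[N+:7][O-:9])cc1.C[C:3]#[CH:6]>>C[c:3]1[c:2](-c2ccc(F)cc2)[n:7][o:9][cH:6]1`

One class holds both reactions shown: taken from left to right as drawn, either one is a 1,3-dipolar cycloaddition of a nitrile oxide to an alkyne.

The single change between the two reactions is the group on C3: methoxymethyl in the methoxymethyl member, methyl in the methyl member. On the left-hand side of each stand two molecules. One is the nitrile oxide, in which a fluorophenyl group is bonded to C2, C2 is triple-bonded to N7, and N7 carries O9, with a positive formal charge on N7 and a negative one on O9. The other is an alkyne with the triple bond C3-C6, whose C6 end carries a hydrogen and whose C3 end carries the varied group. On the right-hand side stands one molecule, a ring of five atoms in the sequence C2, C3, C6, O9, N7. Two bonds are new in it, in both members: C2-C3 forms between the nitrile oxide carbon and the alkyne carbon that bears the varied group, and O9-C6 forms between the oxygen and the alkyne carbon that bears the hydrogen. On the left-hand side C2-N7 and C3-C6 are triple bonds; on the right-hand side each is a ring bond. The formal charges on N7 and O9 are absent from the right-hand side. The varied group sits directly on C3, an atom whose bonds change, on both sides of each reaction. On the right-hand side C3 is the ring atom next to C2, which carries the fluorophenyl group. In the methoxymethyl member a methylene carbon links C3 to the oxygen of the group, which stands two bonds from C3 and carries a methyl group.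

Lower means further towards the negative; at 1.0 kcal/mol or less apart, two reaction energies are too close to call; neither the kind of energy nor the level changes: each number is an electronic reaction energy at B3LYP-D3(BJ)/def2-SVP; the structures of reactants and products were optimised once, in the gas phase, and both media use them; a reaction energy is, for both members, the difference between the separate, relaxed molecules of the two sides, left-hand side subtracted from right-hand side.

In the gas phase, -83.3 kcal/mol is computed as the reaction energy of the methoxymethyl member, -78.0 kcal/mol as that of the methyl member: a difference of 5.3 kcal/mol, and the methoxymethyl member lies lower.

The reaction energies in a conductor-like polarizable continuum model of toluene are -82.1 kcal/mol (the methoxymethyl member) and -77.0 kcal/mol (the methyl member); the two differ by 5.1 kcal/mol, with the methoxymethyl member the lower.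

Subtracting the methoxymethyl member's reaction energy from the methyl member's gives the energy of a formal exchange: the methyl member's reaction forwards, the methoxymethyl member's backwards.

From the gas phase to the conductor-like model of toluene, +1.2 kcal/mol is the shift of the methoxymethyl member's reaction energy and +1.0 kcal/mol that of the methyl member's; with its sign, the difference is +5.3 kcal/mol before and +5.1 kcal/mol after the change, 0.2 kcal/mol apart.

Within the class (101 counted pairs from 82 reactions), one reaction energy shifts by 1.2 kcal/mol and a pair's difference by 0.2 kcal/mol (median sizes); in eight pairs out of ten the difference changes by 0.5 kcal/mol at most; 61 pairs can be ranked in the gas phase, and in the conductor-like model of toluene the ranking is unchanged in 58, reversed in none and lost, as too close, in 3; this pair is part of that count.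

On a further pair from this class, the difference in the gas phase is kept as the estimate in the conductor-like model of toluene, with 0.5 kcal/mol either way covering eight cases out of ten; the ranking is kept in 58 of 61 ranked pairs; for a single reaction energy the median shift is 1.2 kcal/mol, two times the difference's 0.2 kcal/mol or more; the accuracy of the continuum model is not what these counts test.

For this pair the rule is off by 0.2 kcal/mol, a miss within the 0.5 kcal/mol that covers eight pairs in ten; and the methoxymethyl member keeps the lower reaction energy from the gas phase to the conductor-like model of toluene.

How often such an estimate holds was counted on some computed cases of the class; for further cases it may hold less often.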